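Bonds to make and break, read off the drawing: `C[C@H:9]1[C:6](=O)[CH:4]=[C:3]1Cl>>C/[CH:9]=[C:3](\Cl)[CH:4]=[C:6]=O`. As drawn, from left to right, this step is an electrocyclic ring opening of a cyclobutenone to a vinylketene. On the left sits a four-membered all-carbon ring holding a ketone and one ring double bond, with a chlorine and a methyl group as its substituents. On the right stands an open chain ending in a ketene, with no ring left. C6-C9 breaks, the one bond gone outright, and that opens the ring between the carbonyl carbon and the methyl-bearing carbon. No bond forms between atoms that were unbonded on the left. C4-C3, the ring double bond, drops to a single bond. C3-C9 rises to a double bond, and C6-C4 rises to a double bond, which gives C6 two double bonds, one to oxygen and one to C4. At the reacting atoms, C3 carries the chlorine and C9 the methyl group. C9 is a stereocentre on the left; on the right the drawing places the methyl group and the chlorine on the same side of C3-C9. Both reaction energies are differences between the reactant and the product, each at its lowest located minimum, product side less reactant side; in this class one molecule becomes another; a single level serves throughout, B3LYP-D3(BJ)/def2-SVP in the gas phase, for geometries and harmonic frequencies too. In electronic energy the reaction energy is -4.3 kcal/mol, with zero-point energy -5.6 kcal/mol: this step's correction comes to -1.3 kcal/mol. The correction is a change in zero-point energy, the energy that every vibration keeps even at absolute zero: as many molecules leave as entered, and what changes is how stiff the vibrations are. For the 14,077 computed steps of whatever class in which one molecule becomes another, the largest with 26 non-hydrogen atoms, around a median of 0.0 kcal/mol, four in five of the corrections lie from -0.9 kcal/mol to +1.8 kcal/mol; so a step of no known class is estimated by its electronic reaction energy unchanged, with 1.8 kcal/mol as the margin. Set apart as this class, 919 counted steps show a median correction of -1.0 kcal/mol, with -1.3 kcal/mol to -0.6 kcal/mol for four in five; this step lies at the lower end of that range. With the class known, take 1.0 kcal/mol off a further step's electronic reaction energy to get the one with zero-point energy, with a margin of 0.4 kcal/mol, as far as that range reaches from the median; the two margins come from how far the corrections scatter; the error of the level itself is in neither. This step by the coarser rule: -4.3 kcal/mol unchanged, against -5.6 kcal/mol from the calculation, a gap of 1.3 kcal/mol, inside that rule's margin of 1.8 kcal/mol. Worked with the class's median, -4.3 kcal/mol less 1.0 kcal/mol comes to -5.3 kcal/mol, 0.3 kcal/mol from the computed -5.6 kcal/mol, inside the class's margin of 0.4 kcal/mol; the nearer estimate is the class's.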